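The alkene `[CH2:8]=[C:9](C)C(F)(F)F` carries a methyl group and a trifluoromethyl group on C9, and its other alkene carbon, C8, is a methylene end. The alkene `[CH2:8]=[C:9](C)C(C)=O` has the same skeleton and the same methyl group, with an acetyl group on C9 in place of the trifluoromethyl group. Each alkene adds to `[CH2-][N+]#CC`, as drawn for the trifluoromethyl member in `C[C:1]#[N+:2][CH2-:3].C[C:9](C(F)(F)F)=[CH2:8]>>C[C:1]1=[N:2][CH2:3][C@@:9](C)(C(F)(F)F)[CH2:8]1`. The new bonds C1-C8 and C3-C9 close a ring, C1-N2 drops from a triple to a double bond, and C8-C9 drops to a single bond. The group that varies thus sits directly on C9, an atom that gains a bond.

The forecaster reasoned that the barrier would depend on how well the alkene could accept electron density at C9 from the carbanionic carbon C3, mistaking C9 for the alkene's electrophilic end, which in the acetyl member is C8. On that premise, the acetyl group was expected to take up the developing negative charge by conjugation and to lower the empty orbital of the alkene. The trifluoromethyl group should withdraw only inductively and would have a weaker effect on that orbital. Conjugation might suffer once C9 began to pyramidalize, but the forecaster judged the orbital effect to outweigh that loss. The forecaster concluded that the acetyl member would have the lower barrier, and it also judged the size of the gap.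

The level here is ωB97M-V/def2-TZVP//B3LYP-D3(BJ)/def2-SVP in the gas phase and the kind of energy electronic energy, save where another is named; a barrier is measured from the separated molecules. The blind forecast that the acetyl member would have the lower barrier holds: the barrier in electronic energy above the separated molecules at ωB97M-V/def2-TZVP//B3LYP-D3(BJ)/def2-SVP in the gas phase for the trifluoromethyl member, 3.4 kcal/mol, is higher than that for the acetyl member, 1.9 kcal/mol. On the size of the gap, the blind forecast of 3.0 kcal/mol for the gap by which the acetyl member would lie below the other, both barriers taken in electronic energy above the separated molecules at ωB97M-V/def2-TZVP//B3LYP-D3(BJ)/def2-SVP in the gas phase, came out 1.5 kcal/mol too large, which counts as a hit. Side by side, the barrier in electronic energy above the separated molecules at ωB97M-V/def2-TZVP//B3LYP-D3(BJ)/def2-SVP in the gas phase of the trifluoromethyl member lies 1.5 kcal/mol above that of the acetyl member.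

The transition state of the acetyl member is s-cis, with the carbonyl oxygen on the same side of its bond to C9 as the double bond C8-C9. The varied group stands on C9. The bond to ask about next is C3-C9. The charges are IAO charges and the bond orders are of Wiberg's kind, in the IAO basis, at B3LYP-D3(BJ)/def2-SVP. The share of its change in bond order that C3-C9 has made at the transition state of the trifluoromethyl member, 18%, is larger than that at the transition state of the acetyl member, 11%. Within the trifluoromethyl member, C1-C8 and C3-C9 are about equally far along at the transition state of the trifluoromethyl member. The two members are about the same in the share of its change in bond order that C1-C8 has made, the charge on C3 and the charge on C9, all at the transition state. At the other alkene carbon, the charge on C8 at the transition state of the acetyl member, -0.25 e, is more positive than that at the transition state of the trifluoromethyl member, -0.28 e. For the position of the saddle point on the path, the transition state is early in both members.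

The step ends at the ring products, and the reaction energy in electronic energy between the separate, relaxed molecules of the two sides at ωB97M-V/def2-TZVP//B3LYP-D3(BJ)/def2-SVP in the gas phase for the trifluoromethyl member, -80.8 kcal/mol, is lower than that for the acetyl member, -76.1 kcal/mol. One further pair of barriers completes the account. The barrier in electronic energy above the separated molecules at B3LYP-D3(BJ)/def2-SVP in the gas phase for the acetyl member, -2.0 kcal/mol, is lower than that for the trifluoromethyl member, 0.2 kcal/mol.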